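Start with the groups around the atoms that react. In `C/[CH:10]=[CH:3]\Cl`, the double bond joins C10 and C3: C10 carries a methyl group and a hydrogen, and C3 carries a chlorine atom and a hydrogen. So the two alkene carbons differ, one bearing a carbon group and the other a halogen. In `N#Cc1ccc([C:8](=[O:4])[O:5][OH:1])cc1`, O1 is the end oxygen and holds H1. O5 links O1 to the carbonyl carbon C8, C8 also carries the carbonyl oxygen O4, and C8 sits on a benzene ring with a cyano group at the opposite ring position. The whole step as drawn is `C/[CH:10]=[CH:3]\Cl.N#Cc1ccc([C:8](=[O:4])[O:5][OH:1])cc1>>C[C@H:10]1[C@@H:3](Cl)[O:1]1.N#Cc1ccc([C:8]([OH:4])=[O:5])cc1`. The step drawn here, read from left to right, is an epoxidation of an alkene by a peracid (the Prilezhaev reaction).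

Reading the two sides against each other, three bonds form and two break. C10-O1 forms and C3-O1 forms, so O1 closes a three-membered ring with the two alkene carbons. O1-O5 breaks and O1-H1 breaks. H1-O4 forms, so the hydrogen ends up on the old carbonyl oxygen. C10-C3 drops to a single bond, C8-O4 drops to a single bond, and O5-C8 rises to a double bond, which leaves a carboxylic acid on the same benzene ring.

The saddle point and the minima on both sides were optimised at B3LYP-D3(BJ)/def2-SVP in gas phase, and every other level here is a single point on those geometries. A chemist planning this step wants a barrier to quote, and a barrier is always a barrier at some level. How high is the climb for this saddle point? How far does the number differ from one level to the next? What follows is electronic energy at B3LYP-D3(BJ)/def2-SVP in the gas phase wherever nothing else is named, with each barrier counted from the separated molecules.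

Take the shifts one level at a time, before any barrier itself. In electronic energy in the gas phase, the change from B3LYP-D3(BJ)/def2-SVP to M06-2X/6-311+G(d,p)//B3LYP-D3(BJ)/def2-SVP raises the barrier, counted from the separated molecules, by 13.8 kcal/mol. Next, in electronic energy in the gas phase, the change from B3LYP-D3(BJ)/def2-SVP to ωB97M-V/def2-TZVP//B3LYP-D3(BJ)/def2-SVP raises the barrier, counted from the separated molecules, by 11.8 kcal/mol. For the third level, in electronic energy in the gas phase, the change from B3LYP-D3(BJ)/def2-SVP to ωB97X-D/6-311+G(d,p)//B3LYP-D3(BJ)/def2-SVP raises the barrier, counted from the separated molecules, by 9.3 kcal/mol.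

Now the barriers themselves, in the same order of levels, starting from the geometry's own. The barrier in electronic energy above the separated molecules in the gas phase, always with the saddle point and the minima on both sides as optimised at B3LYP-D3(BJ)/def2-SVP, comes to 11.9 kcal/mol at B3LYP-D3(BJ)/def2-SVP, 25.7 kcal/mol at M06-2X/6-311+G(d,p), 23.7 kcal/mol at ωB97M-V/def2-TZVP and 21.2 kcal/mol at ωB97X-D/6-311+G(d,p).

A synthetic chemist also asks how much energy separates the two sides of the drawn equation. How far does that number differ from level to level? The calculation arrives at a -50.4 kcal/mol reaction energy in electronic energy between the separate, relaxed molecules of the two sides at B3LYP-D3(BJ)/def2-SVP in the gas phase. Beside it stands a -56.9 kcal/mol reaction energy in electronic energy between the separate, relaxed molecules of the two sides at M06-2X/6-311+G(d,p)//B3LYP-D3(BJ)/def2-SVP in the gas phase. Then comes a -52.2 kcal/mol reaction energy in electronic energy between the separate, relaxed molecules of the two sides at ωB97M-V/def2-TZVP//B3LYP-D3(BJ)/def2-SVP in the gas phase. Last comes a -54.8 kcal/mol reaction energy in electronic energy between the separate, relaxed molecules of the two sides at ωB97X-D/6-311+G(d,p)//B3LYP-D3(BJ)/def2-SVP in the gas phase.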